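The bonds to be made and broken carry their atom labels in the reaction as drawn: `[CH2:3]=[N+:7]=[N-:1].COC(=O)[C:8]#[N:4]>>COC(=O)[C:8]1=[N:4][N:1]=[N:7][CH2:3]1`. As drawn, from left to right, this step is a 1,3-dipolar cycloaddition of a diazo compound to a nitrile.

What are the two molecules? One is diazomethane, a chain of three heavy atoms. C3 is a methylene end, joined to N7 by a double bond. N7 carries the formal positive charge and is joined by another double bond to N1, the terminal nitrogen, which carries the formal negative charge. The other molecule is methyl cyanoformate. Its cyano group has the carbon C8 joined to the nitrogen N4 by a triple bond.

What sits at the reacting atoms? C8 bears the methyl ester group, attached through its carbonyl carbon. C3 bears two hydrogens. N4, N1 and N7 bear no group.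

Which bonds change? Two bonds form. C3-C8 joins the methylene end to the cyano carbon, and N1-N4 joins the terminal nitrogen to the cyano nitrogen. C3-N7 drops to a single bond. C8-N4 drops to a double bond. N7-N1 is drawn as a double bond on both sides of the arrow. No bond between these atoms is lost.

What is new in the product? A ring of five atoms is new, closed by C3-C8 and N1-N4. The ester group stands on C8 and the two hydrogens on C3, while the three ring nitrogens bear no group and no formal charge.

Barriers from the separated molecules, in electronic energy, in the gas phase, on geometries optimised at B3LYP-D3(BJ)/def2-SVP.

The barrier of this step: 16.1 kcal/mol at M06-2X/def2-TZVP; 15.1 kcal/mol at ωB97M-V/def2-TZVP; the move, -1.0 kcal/mol. The 47 steps of its class computed alike show -1.8 kcal/mol in the median for that change, eight of ten between -2.9 kcal/mol and -1.0 kcal/mol: this step lies at the upper edge of that span. What to allow for on a next step of this class computed alike: 1.1 kcal/mol around the barrier at M06-2X/def2-TZVP with the class's median added, as in eight of ten or more of these steps. For this step the sum is 14.3 kcal/mol and the barrier at ωB97M-V/def2-TZVP 15.1 kcal/mol: 0.8 kcal/mol apart, within the allowance; without the median added the miss is 1.0 kcal/mol; this step is one of the 47 steps counted.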